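In `[CH3:9][C:2]1=[C:8]([C:6](=[O:1])c2cccnc2)CCCC1` the carbonyl carbon C6 carries a pyridyl ring and is bound to C8, one end of an alkene. The other end of that alkene, C2, bears the methyl carbon C9. A six-membered ring of carbon atoms holds the alkene. The reaction as drawn is `c1cncc([C:6]([C:8]2=[C:2]([CH3:9])CCCC2)=[O:1])c1>>c1cncc(/[C:6](=[C:8]2\CCCC[C:2]2=[CH2:9])[OH:1])c1`.

The step drawn here, read from left to right, is a [1,5] sigmatropic shift of hydrogen from a methyl group, cis to the carbonyl group, to the oxygen of an enone or enal, giving a dienol.

Read from the drawing, the H9-C9 bond breaks and the H9-O1 bond forms. C9-C2 rises to a double bond, C8-C6 rises to a double bond, C2-C8 drops to a single bond and C6-O1 drops to a single bond.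

How hard should this be? The forecaster mistook the methyl group, which is allylic, for an unactivated one, and reasoned that the shift would have to stretch a strong carbon-hydrogen bond there. Oxygen should accept hydrogen more willingly than carbon, and that should ease the transfer relative to an all-carbon shift. The forecaster judged that nothing in the product would drive the shift.

The forecaster reasoned that the reactant would give up a carbonyl bond conjugated with both the pyridyl ring and the tetrasubstituted ring alkene. The forecaster thought that the ring alkene would move out to a less stable disubstituted methylene. A conjugated diene-enol system should be gained in the product, but the forecaster argued that this would not make up for those losses. The forecaster concluded that the step should be clearly uphill.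

Here the level is ωB97M-V/def2-TZVP//B3LYP-D3(BJ)/def2-SVP in the gas phase, energies are told in electronic energy and a barrier is measured from the reactant at its lowest located minimum, save where something else is named. For this hydrogen shift, the calculation gives a barrier of 34.4 kcal/mol in electronic energy above the reactant at its lowest located minimum at ωB97M-V/def2-TZVP//B3LYP-D3(BJ)/def2-SVP in the gas phase. The blind forecast of 34.0 kcal/mol for the barrier in electronic energy above the reactant at its lowest located minimum at ωB97M-V/def2-TZVP//B3LYP-D3(BJ)/def2-SVP in the gas phase proved 0.4 kcal/mol too low, which counts as a hit.

The same structures can be carried through other levels. With the saddle point and the minima on both sides kept as optimised at B3LYP-D3(BJ)/def2-SVP, the barrier in electronic energy above the reactant at its lowest located minimum in the gas phase comes to 30.4 kcal/mol at B3LYP-D3(BJ)/def2-SVP, 33.6 kcal/mol at B3LYP/6-31G(d), 32.1 kcal/mol at B3LYP-D3(BJ)/def2-TZVP, 34.7 kcal/mol at ωB97X-D/6-311+G(d,p) and 34.4 kcal/mol at ωB97M-V/def2-TZVP. Set against the level of the geometries, in electronic energy in the gas phase, the change from B3LYP-D3(BJ)/def2-SVP to B3LYP/6-31G(d)//B3LYP-D3(BJ)/def2-SVP raises the barrier, counted from the reactant at its lowest located minimum, by 3.2 kcal/mol. Likewise, in electronic energy in the gas phase, the change from B3LYP-D3(BJ)/def2-SVP to B3LYP-D3(BJ)/def2-TZVP//B3LYP-D3(BJ)/def2-SVP raises the barrier, counted from the reactant at its lowest located minimum, by 1.7 kcal/mol. The third of these comparisons concerns a different functional: in electronic energy in the gas phase, the change from B3LYP-D3(BJ)/def2-SVP to ωB97X-D/6-311+G(d,p)//B3LYP-D3(BJ)/def2-SVP raises the barrier, counted from the reactant at its lowest located minimum, by 4.3 kcal/mol.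

The barrier, counted from the reactant at its lowest located minimum, moves by 0.9 kcal/mol on the way from the gas phase into a conductor-like polarizable continuum model of acetonitrile, at B3LYP-D3(BJ)/def2-SVP, in electronic energy: the two values count as about the same. With the second model of that solvent, the barrier, counted from the reactant at its lowest located minimum, moves by 0.7 kcal/mol on the way from the gas phase into the SMD (solvation model based on density) continuum model of acetonitrile, at B3LYP-D3(BJ)/def2-SVP, in electronic energy: the two values count as about the same. Turning to toluene, the barrier, counted from the reactant at its lowest located minimum, moves by 0.5 kcal/mol on the way from the gas phase into a conductor-like polarizable continuum model of toluene, at B3LYP-D3(BJ)/def2-SVP, in electronic energy: the two values count as about the same. For the second model of toluene, the barrier, counted from the reactant at its lowest located minimum, moves by 0.4 kcal/mol on the way from the gas phase into the SMD (solvation model based on density) continuum model of toluene, at B3LYP-D3(BJ)/def2-SVP, in electronic energy: the two values count as about the same.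

The step leads to the dienol `C=C1CCCC/C1=C(/O)c1cccnc1`. The path has a reaction energy that comes to 11.0 kcal/mol in electronic energy between the minima at the two ends of the path at B3LYP-D3(BJ)/def2-SVP in the gas phase. The step has a reaction energy that comes to 11.2 kcal/mol in electronic energy between the minima at the two ends of the path at ωB97M-V/def2-TZVP//B3LYP-D3(BJ)/def2-SVP in the gas phase. The calculation also finds a reaction energy that comes to 12.2 kcal/mol in electronic energy between the reactant and the product, each at its lowest located minimum at ωB97M-V/def2-TZVP//B3LYP-D3(BJ)/def2-SVP in the gas phase. The blind forecast of 13.0 kcal/mol for the reaction energy in electronic energy between the reactant and the product, each at its lowest located minimum at ωB97M-V/def2-TZVP//B3LYP-D3(BJ)/def2-SVP in the gas phase proved 0.8 kcal/mol too high, which counts as a hit.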